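`C[SiH:6](C)[CH2:3]/[CH:2]=[CH:9]/c1ccc(Br)cc1`

Bonds to make and break here: Si6-C9 has to form and Si6-C3 has to break, in `C[SiH:6](C)[CH2:3]/[CH:2]=[CH:9]/c1ccc(Br)cc1>>C[SiH:6](C)[C@@H:9](c1ccc(Br)cc1)[CH:2]=[CH2:3]`. As drawn, from left to right, this step is a 1,3-silyl shift of an allylsilane.

The reactant is an open chain of three carbons, C3, C2 and C9, with a dimethylsilyl group on one end. Si6 carries two methyl groups and one hydrogen, and its fourth bond goes to C3, a methylene carbon. C3 is singly bonded to C2. C2 and C9 share the double bond, and each of them bears one hydrogen. C9 also bears a benzene ring with bromine para to the point of attachment. Across the C2-C9 double bond, as drawn, C3 and that ring stand trans. The reactant has no stereocentre.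

At silicon, Si6-C3 breaks and Si6-C9 forms, and the two methyl groups and the hydrogen stay on Si6 throughout. In the carbon chain, C3-C2 rises to a double bond and C2-C9 drops to a single bond.

The product has the new Si6-C9 bond and a terminal alkene, with C3 now a methylene end bearing two hydrogens and C2 bearing one. C9 now bears four different groups: hydrogen, the brominated ring, Si6 and C2. It is a stereocentre, drawn as one configuration. The ring and its bromine stand outside all four bond changes.

On geometries from B3LYP-D3(BJ)/def2-SVP throughout: electronic energies in the gas phase, with barriers from the reactant at its lowest located minimum. -2.6 kcal/mol: by so much this step's barrier moves from B3LYP/def2-SVP, 50.4 kcal/mol, to B3LYP-D3(BJ)/def2-SVP, 47.8 kcal/mol. Over 138 steps of the class, computed alike, that change has a median of -1.6 kcal/mol; its middle eight tenths run from -2.6 kcal/mol to -0.4 kcal/mol: this step lies at the lower edge of that span. What to allow for on a next step of this class computed alike: 1.2 kcal/mol around the barrier at B3LYP/def2-SVP with the class's median added, as in eight of ten or more of these steps. For this step too the sum came within the allowance: 48.8 kcal/mol, 1.0 kcal/mol from its barrier at B3LYP-D3(BJ)/def2-SVP; without the median added the miss is 2.6 kcal/mol; this step is one of the 138 steps counted.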